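`OC1C[N:2]([CH3:3])[CH2:1]1`

The bonds of this step change in a ring of five atoms at the saddle point: C1, N2, C3, H3 and H1. The reaction as drawn is `OC1C[N:2]([CH3:3])[CH2:1]1>>O[C@H]1C[N+:2]([CH2-:3])=[CH:1]1.[H][H]`. This step is classed by the bonds that change in it: a hydrogen-hydrogen bond forms, two carbon-hydrogen bonds break and a carbon-nitrogen single bond becomes a double bond; the other members are steps that start from one molecule, taken from two public data sets and computed anew, that share this pattern. For the class it counts which bonds change and which of them share an atom, nothing else in the molecule; no member has more than 7 non-hydrogen atoms. The reactant, `[CH3:3][N:2]1CC(O)[CH2:1]1`, is an azetidine, a saturated four-membered ring of nitrogen and three carbons, with a hydroxyl group on the carbon opposite the nitrogen. N2 is that ring nitrogen, a tertiary amine centre, and it bears C3, a methyl carbon outside the ring. C1 is a ring methylene carbon lying between N2 and the hydroxyl-bearing carbon. H3 is one of the three hydrogens on C3 and H1 one of the two on C1, so the two hydrogens that react stand on two carbons flanking N2. In this step C3-H3 breaks, C1-H1 breaks and H3-H1 forms, which yields `[H][H]`. The other product is `[CH2-:3][N+:2]1=[CH:1][C@@H](O)C1`, in which N2-C1 rises to a double bond. There N2 bears a formal positive charge, C3 is a methylene end with a formal negative charge, and C1 bears one hydrogen. The hydroxyl-bearing carbon is drawn with a defined configuration in this product. Measured from the minimum at the reactant end of the path, the two barriers share one level, B3LYP-D3(BJ)/def2-SVP in the gas phase, which also gave geometries and harmonic frequencies; in this class one molecule passes through the saddle point. The energy that vibrations keep at absolute zero, the zero-point energy, differs between starting point and saddle point: that difference is added to the electronic barrier. This step's barrier goes from 65.8 kcal/mol in electronic energy to 60.5 kcal/mol with zero-point energy: by -5.3 kcal/mol. 40 of this class's steps give a median correction of -6.0 kcal/mol; their middle four fifths span -6.4 kcal/mol to -5.3 kcal/mol; the step told here lies at the upper end of that range. The rule to carry over: electronic barrier less 6.0 kcal/mol gives the barrier with zero-point energy, within 0.7 kcal/mol for at least four in five counted steps. Tried on this step: 65.8 kcal/mol with 6.0 kcal/mol taken off comes to 59.8 kcal/mol; the calculation gives 60.5 kcal/mol: 0.7 kcal/mol off, inside the margin. B3LYP-D3(BJ)/def2-SVP puts this step's electronic barrier too low: on the same geometries ωB97M-V/def2-TZVP gives 72.8 kcal/mol.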